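As drawn, the reaction is `C(c1[c:9]c(N(C(C=C)=O)C[CH:7]=[CH2:6])cc(c1)-n1c2c(cnc(Nc3c(OC)cc(cc3)N3CCN(CC3)C)n2)c(cc1=O)C)C>>Cc1cc(=O)n(c2c1cnc(n2)Nc1ccc(cc1OC)N1CCN(C)CC1)-c1cc(CC)[c:9]2[C@@H:7](CN(C(C=C)=O)c2c1)[CH2:6]`. What do the structures alone tell us? C9 is the benzene ring carbon with the unpaired electron, and its two ring neighbours bear the ethyl group and the amide nitrogen. That nitrogen holds two other groups: a carbonyl group carrying a vinyl group, and a methylene group joined to C7. C7 bears one hydrogen and is doubly bonded to C6, a terminal methylene carbon. The ring carbon opposite C9 bears a fused bicyclic group, attached through a ring nitrogen.

As drawn, the step is a five-membered ring closure by an aryl radical on an allyl group.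

Which bonds have to change? C7-C9 is the new bond, and C6-C7 becomes single. In the product, C6 carries the unpaired electron. No bond breaks as drawn.

None of this gives a geometry, so what has to be known next? How close do C7 and C9 come at the transition state, and how much has the double bond stretched there? The calculation needs a reference for the second question, and the reactant provides it, with C6-C7 at 1.32 Å at the start of the path. Against that stand a C7-C9 distance of 2.26 Å in the transition state and a C6-C7 distance of 1.35 Å in the transition structure. What does the finished ring look like? The computed structure has a C7-C9 length of 1.53 Å at the end of the path and a C6-C7 distance of 1.49 Å at the end of the path.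

Geometry says nothing about cost, so how high is the climb? For the energies, gas-phase free energy (Grimme's treatment of low modes, at 298 K and 1 atm) is meant, measured from the reactant-side minimum. A neural network potential named OrbMol v2 yielded the energies and structures. This step has a barrier that comes to 5.7 kcal/mol. The path was followed from a single initial conformer.

One question remains: where does the step end in energy? The ring closure carries a reaction energy that comes to -32.5 kcal/mol from one end of the path to the other. The potential mimics ωB97M-V/def2-TZVPD.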